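`C=C[C:9]#[N+:4][O-:1].CC/[CH:6]=[CH:8]/[N+](=O)[O-]`

The ring to hold on to: at the saddle point the reacting atoms C9, N4, O1, C6 and C8 form a ring of five atoms, and the whole reaction as drawn is `C=C[C:9]#[N+:4][O-:1].CC/[CH:6]=[CH:8]/[N+](=O)[O-]>>C=C[C:9]1=[N:4][O:1][C@@H:6](CC)[C@@H:8]1[N+](=O)[O-]`. The left partner is a nitrile oxide with a vinyl group on C9. Reading along its chain gives the vinyl carbon, then C9, N4 and O1, with a triple bond between C9 and N4, a formal plus on N4 and a formal minus on O1. The right partner is a nitroalkene: C6 bears the ethyl group, C8 bears the nitro group, and the double bond C8-C6 is drawn trans. Note the pairing as drawn: C9 bonds to C8, the nitro carbon, and O1 bonds to C6, the ethyl carbon. Two bonds form, C9-C8 and O1-C6. The product as drawn holds a ring of five atoms, running C9, N4, O1, C6, C8 and back to C9, with a double bond between C9 and N4. N4-O1 is drawn single on both sides, and the formal charges on N4 and O1 are gone in the product. The nitro group keeps its own formal charges and stands on C8, next to C9 in the ring. The vinyl group stays on C9 with its double bond intact, and the ethyl group stays on C6. C6 and C8 each carry one hydrogen on both sides and become stereocentres. The product holds every atom of both partners. How high is the barrier to this ring closure?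

No structure was relaxed in a solvent: each number there rests on single points at the gas-phase geometries and is set against the gas phase; energies are electronic, at B3LYP-D3(BJ)/def2-SVP, the barrier counted from the complex of the two partners; 0.5 kcal/mol or less counts as about the same. For this step the calculation gives a barrier of 16.0 kcal/mol in the gas phase. For acetonitrile, the conductor-like model lowers the barrier by 0.6 kcal/mol; SMD lowers it by 0.3 kcal/mol: the second counts as about the same as in the gas phase. For toluene, the conductor-like model lowers the barrier by 0.3 kcal/mol; SMD raises it by 0.4 kcal/mol: both count as about the same as in the gas phase. In the conductor-like model the barrier comes out about the same in acetonitrile and in toluene: 0.3 kcal/mol apart. Charges are IAO charges. The labelled atoms are C9, N4 and O1 of the nitrile oxide and C6 and C8 of the nitroalkene: C9-C8 and O1-C6 form, C9-N4 drops to a double bond, and C8-C6 drops to a single bond. Signs aside, the labelled atoms bear 0.11 e less charge at the transition state than at the reactant end of the path. Take 100 steps computed alike whose labelled atoms bear over 0.10 e less charge, signs aside, at the transition state: acetonitrile in the conductor-like model lowers the barrier in 31 of them, leaves it about the same in 35 and raises it in 34; this step is among the 31 with the lower barrier; in SMD acetonitrile leaves this step's barrier about the same.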